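`COCC(COC)[S@@H+:8][SiH2-:3]`

The question is what replacing two ethyl groups by two methoxymethyl groups does to the shift of a hydrogen from sulfur to silicon.

Both reactions share the same reacting atoms: S8 carries H8, is bound to Si3, and is also bound to a carbon that bears two identical groups. The step is drawn as `COCC(COC)[S@@H+:8][SiH2-:3]>>COCC(COC)[S:8][SiH3:3]` for the methoxymethyl member and as `CCC(CC)[S@@H+:8][SiH2-:3]>>CCC(CC)[S:8][SiH3:3]` for the ethyl member. In each, Si3-H8 forms and S8-H8 breaks.

The one change lies in the two groups on the carbon bound to S8. Where an ethyl group has a methyl end on its methylene, a methoxymethyl group has a methoxy end. That carbon neither gains nor loses a bond, and it stands next to S8. The varied groups lie beyond it, on atoms that are joined to no reacting atom.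

What is open? How high is the barrier in each member, how far have the two bonds come at the transition state, and where does each step end?

Unless the sentence names something else, read every energy as electronic energy at ωB97M-V/def2-TZVP on geometries from B3LYP-D3(BJ)/def2-SVP in the gas phase and every barrier as measured from the reactant at its lowest located minimum. For the barrier itself, from the ethyl member to the methoxymethyl member the barrier in electronic energy above the reactant at its lowest located minimum at ωB97M-V/def2-TZVP//B3LYP-D3(BJ)/def2-SVP in the gas phase goes up by 2.8 kcal/mol, from 20.0 kcal/mol to 22.8 kcal/mol.

Now the transition states. Charges are IAO charges and bond orders are Wiberg bond orders in the IAO basis, at B3LYP-D3(BJ)/def2-SVP. Placed on the reaction path, the transition state is central in both members.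

S8 is the reacting atom joined to the substituted carbon. The bond to ask about next is S8-H8, and then Si3-H8. How far has each one come in the two members? The two members are about the same in the share of its change in bond order that Si3-H8 has made, the share of its change in bond order that S8-H8 has made, the charge on S8 and the charge on H8, all at the transition state. Within each member, Si3-H8 and S8-H8 are about equally far along at the transition state of the ethyl member, and at the transition state of the methoxymethyl member, Si3-H8 and S8-H8 are about equally far along.

What charge sits on the remaining reacting atom, Si3? The charge on Si3 at the transition state of the methoxymethyl member, 0.20 e, is more positive than that at the transition state of the ethyl member, 0.17 e.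

Where does each step end? The products are `COCC(COC)[S:8][SiH3:3]` and `CCC(CC)[S:8][SiH3:3]`, with the former H8 now on Si3 in both. The reaction energy in electronic energy between the reactant and the product, each at its lowest located minimum at ωB97M-V/def2-TZVP//B3LYP-D3(BJ)/def2-SVP in the gas phase for the ethyl member, -43.5 kcal/mol, is higher than that for the methoxymethyl member, -44.9 kcal/mol.

Finally, for the barriers once more, the barrier in electronic energy above the reactant at its lowest located minimum at B3LYP-D3(BJ)/def2-SVP in the gas phase for the ethyl member, 16.3 kcal/mol, is lower than that for the methoxymethyl member, 17.8 kcal/mol.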